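What happens, bond by bond, when these two molecules react in `CC[C:8](/[CH:6]=[CH:4]\C)=[O:7].C1[CH:3]=[CH:9]1>>CC[C:8]1=[CH:6][C@@H:4](C)[C@H:3]2C[C@H:9]2[O:7]1`, and how high is the climb?

Start with the groups on the reacting atoms. C8 carries an ethyl group and is double-bonded to O7, and it is joined to C6 by a single bond. C6 is double-bonded to C4, and C4 bears a methyl group. In the other molecule C3 and C9 share the double bond of a three-membered ring, and a methylene group links the two.

Now read the changes off the drawing. C4-C3 forms and O7-C9 forms, so a new ring of six atoms closes through O7, C8, C6, C4, C3 and C9. C6-C8 rises to a double bond. C4-C6, C8-O7 and C3-C9 each drop to a single bond.

The step drawn here, read from left to right, is a hetero-Diels-Alder reaction of a heterodiene with an alkene.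

Before any calculation, a forecaster looked at these structures alone. The forecaster reasoned that the oxygen-bearing partner had no strong activating group. It reasoned that this would keep the barrier from being low, while the opening of the small ring should keep it from being high, but it was mistaken about the opening: the ring stays intact, and its double bond only drops to a single bond. The forecaster reasoned that C4-C3 would join two carbon centres with good overlap. It argued that the bond at O7 would be weaker, so C4-C3 should change before O7-C9. The forecaster expected a single transition state and no intermediate, which would make one stage. It pictured that transition state as central, roughly midway in geometry.

Now we walk along the path. Energies are given in electronic energy at B3LYP-D3(BJ)/def2-SVP in the gas phase and a barrier is counted from the complex of the two partners, unless something else is named. The transition state computed for this step is the exo one. Bond orders are Wiberg bond orders in the IAO basis.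

Where does the transition state lie? The transition state lies at 35% of the stretch of the path in which the bonds change. Look at C4-C3 and O7-C9 at that point: 35% of the way along the stretch of the path in which the bonds change, the electronic energy at B3LYP-D3(BJ)/def2-SVP in the gas phase lies 20.9 kcal/mol above the complex of the two partners; C4-C3 measures 2.21 Å (bond order 0.33), O7-C9 measures 2.20 Å (0.24).

The height of this saddle point comes out as a 25.8 kcal/mol barrier at ωB97M-V/def2-TZVP//B3LYP-D3(BJ)/def2-SVP in the gas phase, in electronic energy, above the complex of the two partners. The path's own energies give a 20.9 kcal/mol barrier at B3LYP-D3(BJ)/def2-SVP in the gas phase, in electronic energy, above the complex of the two partners. The blind forecast of 22.0 kcal/mol for the barrier in electronic energy above the complex of the two partners at B3LYP-D3(BJ)/def2-SVP in the gas phase lies 1.1 kcal/mol over the calculated value and counts as a hit.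

Next, the position of the transition state on the scale of bond change. The blind forecast that the transition state would be central does not hold: judged by how far the bond changes have come at the transition state, 29% on average (under 40% early, over 60% late), the transition state is early; the per cent of the stretch says where it lies on the way, which is another measure.

Do C4-C3 and O7-C9 change one after the other? The blind forecast that C4-C3 would change before O7-C9 along the path has the numbers leaning in its favour: they put C4-C3 ahead, though not by enough on every measure for a firm call. C4-C3 has made half of its change by 46% of the stretch of the path in which the bonds change, and O7-C9 has made half of its change by 55% of that stretch.

As for the shape of the whole path, the blind forecast that the path would run in one stage holds: the path runs in one stage.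

Take C4-C3 and O7-C9 once more on the far side of the saddle point: 73% of the way along the stretch of the path in which the bonds change, the electronic energy at B3LYP-D3(BJ)/def2-SVP in the gas phase lies 3.3 kcal/mol below the complex of the two partners; C4-C3 measures 1.76 Å (bond order 0.85), O7-C9 measures 1.86 Å (0.69).

The path goes on beyond the point at 73% of that stretch: the energy there is still 45.2 kcal/mol above the minimum at the product end of the path. The calculation gives a reaction energy of -48.5 kcal/mol at B3LYP-D3(BJ)/def2-SVP in the gas phase, in electronic energy, between the minima at the two ends of the path.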